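The bonds to be made and broken can be read off the drawing: `CC(=O)[C:8]#[N+:2][N-:7]C.Cl[C:3]#[CH:1]>>CC(=O)[c:8]1[n:2][n:7](C)[c:3](Cl)[cH:1]1`. Two bonds form here, C8-C1 and N7-C3. No bond breaks outright, and every atom of both partners ends up in the product. What gives way is bond order: C8-N2 is a triple bond as drawn and drops to a double bond in the product, and C1-C3 is a triple bond as drawn and drops to a double bond as well.

Now the two partners. `C[N-:7][N+:2]#[C:8]C(C)=O` is a nitrile imine, a chain of three atoms, C8, N2 and N7, with a formal plus charge on N2 and a formal minus charge on N7. An acetyl group hangs on C8 and a methyl group on N7. The other partner, `[CH:1]#[C:3]Cl`, is chloroacetylene, with hydrogen on C1 and chlorine on C3. Each end of the chain joins one alkyne carbon: C8 joins C1, the carbon bearing hydrogen, and N7 joins C3, the carbon bearing chlorine.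

The ring in the product runs C8, N2, N7, C3, C1 and back to C8, so it has five members. It is a pyrazole, `CC(=O)[c:8]1[cH:1][c:3](Cl)[n:7](C)[n:2]1`, and the formal charges of the nitrile imine are gone from its drawing. What I care about as the person making it is where the substituents land: the chlorine on the ring carbon next to N7, the acetyl group on the ring carbon next to N2. At the transition state the reacting atoms form a ring of five atoms. How high is the pass to that ring?

No structure was relaxed in a solvent: each number there rests on single points at the gas-phase geometries and is set against the gas phase; energies are electronic, at B3LYP-D3(BJ)/def2-SVP, the barrier counted from the complex of the two partners; 0.5 kcal/mol or less counts as about the same. The calculation gives a barrier of 8.3 kcal/mol in the gas phase. For acetonitrile, the conductor-like model raises the barrier by 1.7 kcal/mol; SMD raises it by 2.0 kcal/mol. For toluene, the conductor-like model raises the barrier by 1.0 kcal/mol; SMD raises it by 1.0 kcal/mol. Acetonitrile leaves the barrier 0.7 kcal/mol above where toluene leaves it, both in the conductor-like model. From reactant to product the acetyl group stays on C8 and the methyl group on N7. Charges are IAO charges. The labelled atoms are C8, N2 and N7 of the nitrile imine and C1 and C3 of chloroacetylene: C8-C1 and N7-C3 form at them, and C8-N2, C1-C3 and N2-N7 drop in bond order. Signs aside, the labelled atoms bear 0.19 e less charge at the transition state than at the reactant end of the path. Take 100 steps computed alike whose labelled atoms bear over 0.10 e less charge, signs aside, at the transition state: acetonitrile in the conductor-like model lowers the barrier in 31 of them, leaves it about the same in 35 and raises it in 34; this step is among the 34 with the higher barrier; in SMD acetonitrile raises this step's barrier.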